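Start with the one thing that needs no calculation, the drawing: `Cl[C:5]1=[C:1](Cl)[CH2:6][C:3](=[O:9])[CH2:8]1>>[O+:9]#[C-:3].Cl[C:5](=[CH2:8])[C:1](Cl)=[CH2:6]`. Which groups sit on or next to the reacting atoms? C1 and C5 each carry a chlorine, and the two are joined by the double bond of a five-membered ring. C3 carries the carbonyl oxygen O9. C6 and C8 are methylene carbons: C6 stands between C1 and C3, and C8 stands between C5 and C3, so C3 has a methylene group on either side and touches neither chlorinated carbon. On the right of the arrow stand carbon monoxide and an open chain of four carbons, with a chlorine still on C1 and on C5. That chain has C8 doubly bonded to C5 and C6 doubly bonded to C1, with C5 and C1 singly bonded. The other fragment holds only C3 and O9.

The step drawn here, read from left to right, is a cheletropic loss of carbon monoxide from a cyclic ketone to a diene.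

What has to change can also be read off. C8-C3 breaks, and C6-C3 breaks. C8-C5 rises to a double bond, and C1-C6 rises to a double bond. C5-C1 drops to a single bond. C3-O9 rises to a triple bond.

What could one foresee from this alone, with no energy in hand? The forecaster reasoned that the electrons would move in a closed loop, so it expected a single transition state with no intermediate. The forecaster reasoned that nothing in the structure would tell the two breaking bonds apart, so it expected them to stretch in unison. The forecaster judged the exchange of bonds to be roughly thermoneutral to mildly uphill, so it expected the transition state near the middle of the path. The forecaster reasoned that two strong sigma bonds would be partly broken at the transition state, and it expected the height of the barrier to come from that cost.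

A sceptic takes these as claims to test, one at a time, and fixes the terms of the test beforehand. The level is B3LYP-D3(BJ)/def2-SVP in the gas phase and the energies are given in electronic energy, unless something else is named; a barrier is counted from the minimum at the reactant end of the path. The charges are IAO charges and the bond orders are of Wiberg's kind, in the IAO basis.

The first thing to settle is the shape of the path: how many stages does it have? The blind forecast that the path would run in one stage holds: the path runs in one stage.

Only then can a position be asked for. Where on the path does the saddle point stand? The transition state lies at 52% of the stretch of the path in which the bonds change. What do the two bonds to C3 look like at that place? At 52% of the stretch of the path in which the bonds change the electronic energy at B3LYP-D3(BJ)/def2-SVP in the gas phase is 55.7 kcal/mol above the minimum at the reactant end of the path, with C8-C3 at 2.13 Å (bond order 0.41), C6-C3 at 2.13 Å (0.40). A place on the path is one measure, and the progress of the bonds is another. The blind forecast that the transition state would be central holds: judged by how far the bond changes have come, the transition state is central.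

Does either bond to C3 lead at the saddle point? C6-C3 and C8-C3 are about equally far along at the transition state. A sceptic wants that test at more than one place on the path. Where does each bond pass the midpoint of its change? C8-C3 reaches half of its change at 47% of the stretch of the path in which the bonds change, and C6-C3 reaches half of its change at 47% of that stretch. The sequence: the blind forecast that the two bonds would change together along the path holds: along the path C6-C3 and C8-C3 change together.

A height comes next. What does it cost to reach the saddle point? The calculation gives a barrier of 55.7 kcal/mol in electronic energy above the minimum at the reactant end of the path at B3LYP-D3(BJ)/def2-SVP in the gas phase. Beside it stands a barrier of 58.1 kcal/mol in electronic energy above the minimum at the reactant end of the path at ωB97M-V/def2-TZVP//B3LYP-D3(BJ)/def2-SVP in the gas phase. On the height itself, the blind forecast of 55.0 kcal/mol for the barrier in electronic energy above the minimum at the reactant end of the path at B3LYP-D3(BJ)/def2-SVP in the gas phase was 0.7 kcal/mol too low, which counts as a hit.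

The last thing to look at is the far side of the saddle point. Carbon monoxide has to part from both methylene carbons. How much remains of C8-C3 and C6-C3 at the close of the stretch? At 99% of the stretch of the path in which the bonds change the electronic energy at B3LYP-D3(BJ)/def2-SVP in the gas phase is 38.6 kcal/mol above the minimum at the reactant end of the path, with C8-C3 at 2.68 Å (bond order 0.05), C6-C3 at 2.68 Å (0.05). The point at 99% of that stretch is not the path's end: its energy stands 8.8 kcal/mol above the minimum at the product end of the path. The whole step comes to a reaction energy of 29.8 kcal/mol in electronic energy between the minima at the two ends of the path at B3LYP-D3(BJ)/def2-SVP in the gas phase. At this level, and between these minima, the step is further uphill than the forecaster's guess of roughly thermoneutral to mildly uphill.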